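The forecaster thought at once of a fragmentation that runs through a ring of atoms. The starting amine is `C/C=C(\C)CC(C)(C)N`, and with its reacting atoms labelled it reads `C/[CH:9]=[C:7](\C)[CH2:1][C:5](C)(C)[NH2:8]`. It falls apart into `CC(C)=N` and `C=C(C)CC`.

What has to happen can be read off the drawn structures. H8 sits on N8 and ends up on C9, so N8-H8 breaks and C9-H8 forms. C5-C1 breaks, and that cut separates the two fragments. C5-N8 rises to a double bond, C1-C7 rises to a double bond, and C7-C9 drops to a single bond. The reacting atoms close a ring of six at the transition state.

How high would the climb be? The forecaster reasoned that the methyl groups should help. It thought that the two on C5 would stabilise the imine being released. It reasoned that the methyl group on C7 would give a disubstituted alkene, and that the one on C9 would let this carbon accept the hydrogen readily, though this last idea is probably mistaken, as a methyl group there tends to hinder the transfer. Against this, the forecaster judged an amine hydrogen to be a less willing partner than an alcohol hydrogen would be. It thought that the bond from nitrogen to hydrogen would be strong, and, mistakenly, that the lone pair on nitrogen would push less well into the growing double bond, when in fact an amine nitrogen is a better lone-pair donor than an alcohol oxygen. The barrier was therefore expected to stay high in absolute terms.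

What would the saddle point look like? The forecaster pictured C5-C1 stretched past its normal length, yet it thought that the two carbons would still interact. H8 was expected to lie about midway, shared between N8 and C9. The forecaster reasoned that bond breaking and hydrogen transfer would both be roughly midway through, and that the reaction would be only moderately uphill. A central transition state was what it expected.

Now the geometry of the optimised structures. The hydrogen starts with an N8-H8 distance of 1.02 Å at the reactant end of the path. At the saddle point the calculation finds an N8-H8 distance of 1.28 Å at the transition state and a C9-H8 distance of 1.42 Å. On the distance from the hydrogen to its new carbon, the forecast of 1.45 Å for C9-H8 was 0.03 Å too long, which counts as a hit.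

The carbon-carbon bond comes next. The amine has a C5-C1 distance of 1.57 Å at the reactant end of the path, and the saddle point shows a C5-C1 distance of 2.32 Å at the transition state. The forecast of 2.15 Å for C5-C1 was 0.17 Å too short.

How far has each bond come? A word on terms: by bond order is meant the Wiberg bond order in the IAO basis, by charge the IAO charge. In these terms C9-H8 has covered 42% of the way to its product bond order at the transition state, and N8-H8 has covered 47% of the way to its product bond order. For the bond between the fragments, C5-C1 has covered 67% of the way to its product bond order. Over all of them, the three forming and breaking bonds have made 52% of their change in bond order on average. As to where on the path the saddle point lies, the blind forecast that the transition state would be central holds: this is a central transition state.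

The energy remains. The convention is this: energies are given in electronic energy at B3LYP-D3(BJ)/def2-SVP in the gas phase, unless something else is named, and a barrier is counted from the minimum at the reactant end of the path. The two fragments are reached with a reaction energy in electronic energy between the minima at the two ends of the path at B3LYP-D3(BJ)/def2-SVP in the gas phase that comes to 10.5 kcal/mol. The climb to the saddle point comes out as a barrier in electronic energy above the minimum at the reactant end of the path at B3LYP-D3(BJ)/def2-SVP in the gas phase that comes to 41.4 kcal/mol. Set against that figure, the blind forecast of 41.0 kcal/mol for the barrier in electronic energy above the minimum at the reactant end of the path at B3LYP-D3(BJ)/def2-SVP in the gas phase was 0.4 kcal/mol too low, which counts as a hit. With the geometries unchanged, a better level, ωB97M-V/def2-TZVP, gives this step a barrier of 50.1 kcal/mol.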